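The diene `[CH2:9]=[CH:1]/[CH:3]=[CH:5]/Cl` carries a chlorine atom on C5, one end of its four-carbon chain; the other end, C9, is a plain methylene. In `C=CC(=O)[CH:2]=[CH2:7]` the reacting alkene is C2 and C7. C2 sits next to the carbonyl group, which bears a second vinyl group on its other side, and C7 is a terminal methylene.

Which bonds must change? C9-C7 forms and C5-C2 forms, so a six-membered ring closes in `C=CC(=O)[C@H:2]1[CH2:7][CH2:9][CH:1]=[CH:3][C@H:5]1Cl`. C1-C3 rises to a double bond. C9-C1 drops to a single bond, C3-C5 drops to a single bond, and C7-C2 drops to a single bond. At the transition state the reacting atoms form a ring of six atoms, endo, with the enone s-cis.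

How high should the climb be? The forecaster reasoned that the ketone next to the reacting alkene would make that partner a good acceptor. It thought that the chlorine would pull and donate at once, so that the pairing should be only moderately helped. The forecaster expected the chosen orientation and approach to be among the easier channels, with some cost expected from the chlorine beside a forming bond. The barrier should then lie somewhat below that of an unactivated pair.

How much energy should be released? The forecaster argued that trading two pi bonds for two sigma bonds should give a strongly negative reaction energy. It expected the lost conjugation of the diene to take a little of that back.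

An energy needs a convention: unless something else is named, an energy here is an electronic energy at ωB97M-V/def2-TZVP on geometries from B3LYP-D3(BJ)/def2-SVP in the gas phase, and a barrier is counted from the separated molecules. On that footing the saddle point stands at a 14.3 kcal/mol barrier in electronic energy above the separated molecules at ωB97M-V/def2-TZVP//B3LYP-D3(BJ)/def2-SVP in the gas phase. As to this height, the blind forecast of 18.0 kcal/mol for the barrier in electronic energy above the separated molecules at ωB97M-V/def2-TZVP//B3LYP-D3(BJ)/def2-SVP in the gas phase came out 3.7 kcal/mol too high.

For the whole step the calculation finds a reaction energy in electronic energy between the separate, relaxed molecules of the two sides at ωB97M-V/def2-TZVP//B3LYP-D3(BJ)/def2-SVP in the gas phase that comes to -47.1 kcal/mol. The blind forecast of -36.0 kcal/mol for the reaction energy in electronic energy between the separate, relaxed molecules of the two sides at ωB97M-V/def2-TZVP//B3LYP-D3(BJ)/def2-SVP in the gas phase came out 11.1 kcal/mol too high.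

What does the same saddle point cost in other kinds of energy? Zero-point energy is the vibrational energy that a molecule keeps even in its lowest state. Going from electronic energy to electronic energy with zero-point energy at B3LYP-D3(BJ)/def2-SVP in the gas phase raises the barrier, counted from the separated molecules, by 2.0 kcal/mol, and the result is a 16.3 kcal/mol barrier in electronic energy with zero-point energy above the separated molecules at ωB97M-V/def2-TZVP//B3LYP-D3(BJ)/def2-SVP in the gas phase. In enthalpy one finds a 15.3 kcal/mol barrier in enthalpy above the separated molecules at ωB97M-V/def2-TZVP//B3LYP-D3(BJ)/def2-SVP in the gas phase.

What of the free energy? Going from electronic energy to free energy (harmonic, 1 atm) at B3LYP-D3(BJ)/def2-SVP in the gas phase raises the barrier, counted from the separated molecules, by 15.0 kcal/mol. That leaves a 29.3 kcal/mol barrier in free energy (harmonic, 1 atm) above the separated molecules at ωB97M-V/def2-TZVP//B3LYP-D3(BJ)/def2-SVP in the gas phase.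

What does the treatment of the low modes do? The figure becomes a 29.8 kcal/mol barrier in free energy (low modes after Grimme, 1 atm) above the separated molecules at ωB97M-V/def2-TZVP//B3LYP-D3(BJ)/def2-SVP in the gas phase.

What does the standard state do? With harmonic modes the computed value is a 27.4 kcal/mol barrier in free energy (harmonic, 1 M) above the separated molecules at ωB97M-V/def2-TZVP//B3LYP-D3(BJ)/def2-SVP in the gas phase. With both changes made, the same saddle point is quoted as a 28.0 kcal/mol barrier in free energy (low modes after Grimme, 1 M) above the separated molecules at ωB97M-V/def2-TZVP//B3LYP-D3(BJ)/def2-SVP in the gas phase.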